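`Fc1cccc(-c2ccc[c:4]([N:3]=[N+:1]=[N-:2])[n:6]2)c1>>Fc1cccc(-c2ccc[c:4]3[n:3][n:1][n:2][n:6]23)c1`

`c1cc(-c2ccoc2)[n:6][c:4]([N:3]=[N+:1]=[N-:2])c1>>c1cc(-c2ccoc2)[n:6]2[n:2][n:1][n:3][c:4]2c1`

One class holds both reactions shown: taken from left to right as drawn, either one is an azide-tetrazole ring closure.

Same core in the 3-fluorophenyl member and the 3-furyl member: the left-hand side is a pyridine ring with ring nitrogen N6 and, on the neighbouring ring carbon C4, an azide chain, bonded to C4 through N3, with N1 in the middle and N2 at the open end. N2 and N6 are unconnected on the left. The right-hand side of each reaction is one bicyclic molecule: a tetrazole ring fused to the six-membered ring, the two rings sharing C4 and N6. The five atoms of the new ring are C4, N3, N1, N2 and N6. Bonds as drawn, alike for both members: the right-hand side has one bond that the left-hand side lacks, N6-N2, which forms and closes the ring. No bond is gone. Formal charges: on the left, N1 carries a positive one and N2 a negative one; the right-hand side is drawn with none.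

The changed group is the substituent on the other ring carbon bonded to N6. In the 3-fluorophenyl member it is a phenyl ring with fluorine meta to the bond joining the rings. In the 3-furyl member it is a furan ring, joined through a carbon that has no bond to the furan oxygen. On each side the group stands on that carbon: attached to the neighbour of N6, the atom at which the new bond closes.

A reaction energy is, for both members, the difference between the reactant and the product, each at its lowest located minimum, left-hand side subtracted from right-hand side; at neither level is a structure relaxed again: reactants and products stand as optimised at B3LYP-D3(BJ)/def2-SVP; only the level changes; the reaction energies stay electronic and in the gas phase; a difference of 1.0 kcal/mol or less is too close to call; above that, the lower reaction energy is the more negative or less positive one.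

The reaction energies at B3LYP/def2-SVP are 4.7 kcal/mol (the 3-fluorophenyl member) and 1.4 kcal/mol (the 3-furyl member); the difference comes to 3.3 kcal/mol, and the lower value belongs to the 3-furyl member.

At B3LYP-D3(BJ)/def2-SVP, 3.5 kcal/mol is computed as the reaction energy of the 3-fluorophenyl member, 0.0 kcal/mol as that of the 3-furyl member: a difference of 3.5 kcal/mol, and the 3-furyl member lies lower.

Run the 3-furyl member's reaction forwards and the 3-fluorophenyl member's backwards, on paper: the energy of that exchange is the 3-furyl member's reaction energy less the 3-fluorophenyl member's.

The 3-fluorophenyl member's reaction energy shifts by -1.2 kcal/mol between B3LYP/def2-SVP and B3LYP-D3(BJ)/def2-SVP; the 3-furyl member's shifts by -1.4 kcal/mol: the difference goes from -3.3 kcal/mol to -3.5 kcal/mol, a change of 0.2 kcal/mol.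

From 391 reactions of this class 447 pairs were formed and counted: a reaction energy shifts by 0.7 kcal/mol in the median, a difference by 0.1 kcal/mol (sizes only); eight in ten differences change by 0.1 kcal/mol at most; of 166 pairs with a lower member at B3LYP/def2-SVP, that member is still the lower at B3LYP-D3(BJ)/def2-SVP in 159, the other one in none, and the call is too close in 7; this pair was itself counted for the class.

If a further pair from the class is to be judged, take the difference at B3LYP-D3(BJ)/def2-SVP to be its value at B3LYP/def2-SVP: within 0.1 kcal/mol of that value eight times out of ten; in 159 of the 166 ranked pairs the lower member stays the same; one reaction energy alone shifts by 0.7 kcal/mol in the median, at least double the 0.1 kcal/mol of a difference; the counts compare one setting with the other and give no verdict on either level.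

This pair: a change of 0.2 kcal/mol in the difference, outside the 0.1 kcal/mol that covers eight pairs in ten; at B3LYP/def2-SVP as at B3LYP-D3(BJ)/def2-SVP, the lower reaction energy belongs to the 3-furyl member.

How often such an estimate holds was counted on some computed cases of the class; for further cases it may hold less often.

B3LYP-D3(BJ)/def2-SVP puts the reaction energies too high: on the same geometries ωB97M-V/def2-TZVP gives -2.5 kcal/mol for the 3-fluorophenyl member and -4.7 kcal/mol for the 3-furyl member. In electronic energy the step for the 3-fluorophenyl member is therefore downhill, not uphill.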